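Student: What sits at the reacting atoms of this ring, and how high is the barrier to opening it?

Tutor: Read the groups off the drawing: `C[C:1]1(C)[CH:5]=[CH:9][C:3](c2cccc(F)c2)=[CH:4][S:7]1>>C[C:1](C)=[CH:5]/[CH:9]=[C:3](/c1cccc(F)c1)[CH:4]=[S:7]`.

The step drawn here, read from left to right, is a six-electron ring opening of a 2H-thiopyran, in which the bond from sulfur to the saturated ring carbon breaks, to an open-chain thiocarbonyl compound with a cis middle double bond.

C1 is the saturated ring carbon: it carries two methyl groups, and its ring neighbours are S7 and C5. S7 carries no substituent and is joined by single bonds to C1 and C4. The ring has six atoms, S7, C1, C5, C9, C3 and C4, with double bonds at C5-C9 and C3-C4. C3 stands next to C4 and carries a phenyl ring with a fluorine at its meta position. C4, C5 and C9 each carry one hydrogen.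

Now the bonds. S7-C1 breaks, the ring opens, and S7 is the terminal atom of the new chain, bonded to C4 alone. S7-C4 rises to a double bond. C3-C4 drops to a single bond. C9-C3 rises to a double bond, and the fluorinated phenyl ring now stands on that new double bond. C5-C9 drops to a single bond. C1-C5 rises to a double bond, and C1, with its methyl groups, is now the other end of the chain.

On geometries from B3LYP-D3(BJ)/def2-SVP throughout: electronic energies in the gas phase, with barriers from the reactant at its lowest located minimum.

The barrier of this step: 23.7 kcal/mol at B3LYP/def2-SVP; 23.8 kcal/mol at B3LYP-D3(BJ)/def2-SVP; the move, +0.1 kcal/mol.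

In its class the 290 steps computed alike have a median move of +0.1 kcal/mol; eight of ten of those steps lie between -0.1 kcal/mol and +0.5 kcal/mol: this step lies inside that span.

A small median move, +0.1 kcal/mol: the allowance is what to mind; for a next step computed alike expect the barrier at B3LYP-D3(BJ)/def2-SVP within 0.4 kcal/mol of its barrier at B3LYP/def2-SVP plus the class's median: in eight of ten cases or more a counted step stayed within the allowance.

Before anything is added, this step's two barriers stand 0.1 kcal/mol apart; the sum with the median is 23.8 kcal/mol, 0.0 kcal/mol the distance left: within the allowance.

The 290 steps counted include this step. This step's barrier is better taken from ωB97M-V/def2-TZVP, which on the same geometries gives 32.0 kcal/mol.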